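Start with the groups that sit on and next to the reacting atoms, and read them off this reaction: `CC(=O)O/[CH:1]=[CH:8]\[CH:7]=[CH2:9].N#C[C:2]#[CH:5]>>CC(=O)O[C@@H:1]1[CH:8]=[CH:7][CH2:9][C:2](C#N)=[CH:5]1`. As drawn, from left to right, this step is a Diels-Alder reaction with an alkyne as the dienophile.

What do you have on the left? The diene, `[CH2:9]=[CH:7]/[CH:8]=[CH:1]\OC(C)=O`, is a chain of four carbons, running C1, C8, C7, C9. Its two double bonds are C8-C1 and C9-C7, and C7-C8 joins them as a single bond. What sits at its ends? C1 bears one hydrogen and an acetoxy group, attached through its oxygen. C9 is a plain methylene end with two hydrogens. The inner atoms, C8 and C7, bear one hydrogen each.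

Now the partner. The alkyne, `[CH:5]#[C:2]C#N`, has the triple bond C2-C5. C2 bears a cyano group, and C5 bears one hydrogen.

Which atoms meet? The methylene end of the diene meets the cyano-bearing carbon of the alkyne: C9-C2 forms. The acetoxy-bearing end of the diene meets the hydrogen-bearing carbon of the alkyne: C1-C5 forms. Those are the two new bonds of this step.

What happens to the bonds already there? C8-C1 drops to a single bond, and so does C9-C7. C7-C8 rises to a double bond. C2-C5 goes from a triple bond to a double bond.

And what is new on the right? The product, `CC(=O)O[C@@H]1C=CCC(C#N)=C1`, has a six-membered carbon ring. The acetoxy group now stands on a saturated ring carbon, and the cyano group stands on a ring double bond.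

On geometries from B3LYP-D3(BJ)/def2-SVP throughout: electronic energies in the gas phase, with barriers from the separated molecules.

25.6 kcal/mol at B3LYP/def2-SVP, 16.7 kcal/mol at B3LYP-D3(BJ)/def2-SVP: this step's barrier moves by -8.9 kcal/mol between the two. Its class, 78 steps computed alike, has a median of -8.5 kcal/mol for that change, with eight of ten from -9.8 kcal/mol to -7.3 kcal/mol: this step lies inside that span. Add the class's median to a barrier at B3LYP/def2-SVP: in eight of ten or more of these steps the sum lay within 1.3 kcal/mol of the barrier at B3LYP-D3(BJ)/def2-SVP; on a next step of the class allow for as much. For this step the sum is 17.1 kcal/mol and the barrier at B3LYP-D3(BJ)/def2-SVP 16.7 kcal/mol: 0.4 kcal/mol apart, within the allowance.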